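The isopropyl member: `CC(C)[C:4]1=[C:9](C(F)(F)F)[CH2:2][N:7]=[N:3][CH2:5]1>>CC(C)[C:4]([C:9](C(F)(F)F)=[CH2:2])=[CH2:5].[N:7]#[N:3]`. The 3-cyanophenyl member: `N#Cc1cccc([C:4]2=[C:9](C(F)(F)F)[CH2:2][N:7]=[N:3][CH2:5]2)c1>>N#Cc1cccc([C:4]([C:9](C(F)(F)F)=[CH2:2])=[CH2:5])c1.[N:7]#[N:3]`.

Read from left to right, both reactions drawn here are of one class: each is a retro-Diels-Alder loss of dinitrogen from a 3,6-dihydropyridazine to a diene.

The single change: C4 carries an isopropyl group in the isopropyl member and a 3-cyanophenyl group in the 3-cyanophenyl member; the rest of the two drawings is identical. Reactant in each case: a six-membered ring of four carbons and two nitrogens, running C4, C9, C2, N7, N3, C5 and back to C4. N7 and N3 are doubly bonded to each other, C4 and C9 are doubly bonded to each other, and C2 and C5 are the two methylene carbons that tie the nitrogens to that carbon pair. C9 bears a trifluoromethyl group in both members.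

What happens, for both reactions alike: C2-N7 breaks and C5-N3 breaks, and no new bond joins atoms that were apart. C2-C9 rises to a double bond, C4-C5 rises to a double bond, and C9-C4 drops to a single bond. N3-N7 ends as the triple bond of dinitrogen.

Where the changed group sits: on C4, which keeps all its neighbours, one atom along from C5, a carbon whose bond to N3 breaks. In the isopropyl member C4 is tied to the central carbon of the isopropyl group. In the 3-cyanophenyl member C4 is tied to a phenyl ring carbon, and the cyano group sits meta to that link, further off from the reacting atoms.

Products: dinitrogen and an open-chain diene with methylene ends C2 and C5, C9 bearing the trifluoromethyl group and C4 the varied group.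

A gap is called only where it is larger than 1.0 kcal/mol; all barriers here come from one level, B3LYP-D3(BJ)/def2-SVP, in the gas phase; each structure is optimised at B3LYP-D3(BJ)/def2-SVP, and the harmonic frequencies are computed on it at the same level; both members' barriers are counted from the reactant at its lowest located minimum; 298.15 K and 1 atm, ideal gas, are the conditions of the free energies.

The barriers in electronic energy are 10.7 kcal/mol for the isopropyl member and 10.3 kcal/mol for the 3-cyanophenyl member; the gap, 0.4 kcal/mol, is too close to call.

The isopropyl member's barrier stands at 9.2 kcal/mol and the 3-cyanophenyl member's at 8.0 kcal/mol in free energy; the gap is 1.2 kcal/mol, and the lower barrier is the 3-cyanophenyl member's.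

From electronic energy to free energy the isopropyl member's barrier moves by -1.5 kcal/mol and the 3-cyanophenyl member's by -2.3 kcal/mol: the gap (the 3-cyanophenyl member's barrier less the isopropyl member's) goes from -0.4 kcal/mol to -1.2 kcal/mol and so moves by 0.8 kcal/mol.

For the 315 pairs counted in this class, which 253 reactions make up, a barrier's move has a median size of 1.8 kcal/mol, a gap's move one of 0.4 kcal/mol, and eight of ten gaps move by no more than 0.7 kcal/mol; the order that is called in electronic energy, in 144 pairs, stands in free energy in 120, is turned round in none and is too close to call in 24; this pair is one of those counted.

Turning to a further pair of the class, the gap in free energy is estimated as the gap in electronic energy, plus or minus 0.7 kcal/mol in eight cases of ten; against a gap's 0.4 kcal/mol, a barrier's own median move is 1.8 kcal/mol: twice as much or more; none of these numbers says how accurate the harmonic treatment is.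

This pair's gap moves by 0.8 kcal/mol, beyond the 0.7 kcal/mol that eight of ten keep; and an order that cannot be called in electronic energy is called in free energy: the lower barrier is the 3-cyanophenyl member's.

How often such an estimate holds was counted on some computed cases of the class; for further cases it may hold less often.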